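Two bonds change in `c1cc(ccc1)C[N:5](C)CCC(=O)Nc1ccc2n(c(=O)oc2c1)C.[CH3:3][Br:4]>>C([N+:5](C)([CH3:3])Cc1ccccc1)CC(Nc1ccc2n(C)c(oc2c1)=O)=O.[Br-:4]`: N5-C3 forms and C3-Br4 breaks. In the substrate N5 carries three carbon neighbours: a methyl group, a benzyl group and the chain that runs on to the amide. C3 is the carbon of the bromomethane. In the product N5 has four carbon neighbours and a formal positive charge, and Br4 stands alone as bromide. The step is an SN2 attack on an alkyl halide by a tertiary amine.

Now let us ask what this one saddle point costs. How high is the barrier? Does one number answer that, or several? What changes when we swap the kind of energy, and what changes when we move the zero?

We need a footing for our opening number: energies are gas-phase electronic energy, measured from the separated molecules, unless said otherwise. The neural network potential OrbMol v2 yielded both energies and geometries. For our two reactants the computation gives a barrier that comes to 18.5 kcal/mol in electronic energy above the separated molecules. The path started from a single initial conformer.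

Bare electronic energy is one kind on the board, and we turn next to free energy. A word on soft vibrations: each vibration's share of the count lies between that of an oscillator and that of a free rotor, and the softer the vibration, the closer it stands to the rotor. What does that do to our number? Free energy (low modes treated after Grimme, 1 atm and 298 K) in place of electronic energy lifts the barrier from the separate molecules by 14.9 kcal/mol. On the board we now write a barrier that comes to 33.4 kcal/mol in free energy above the isolated molecules.

Next, the zero. Where do we place it: with the two reactants apart, or with the pair they form once they have met? Back in electronic energy, we have a barrier that comes to 28.2 kcal/mol in electronic energy above the two partners' complex. Counting from the complex of the two partners instead of the separated molecules puts 9.7 kcal/mol on the electronic barrier. The free-energy entry for this same saddle point is a barrier that comes to 30.2 kcal/mol in free energy above the complex of the two partners. The potential imitates ωB97M-V/def2-TZVPD.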